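B: Where between open chain and ring does the saddle point of this closure lie, and what does reaching it cost?

A: Start from the structures: `[OH+]=C([C:4](Cl)=[CH2:9])/[CH:5]=[CH:2]/C(F)(F)F>>OC1=[CH:5][C@H:2](C(F)(F)F)[CH2:9][C+:4]1Cl`.

A: As drawn, from left to right, this step is a Nazarov cyclisation.

B: What has to change in the bonding?

A: C9 is a methylene end, bonded to C4, which bears the chlorine. C2 bears the trifluoromethyl group. One bond forms, C9-C2. C9-C4 drops to a single bond, and C5-C2 and the protonated carbonyl bond drop to single bonds as well, while the bond from the carbonyl carbon to C5 rises to a double bond. The product carries a five-membered ring.

B: And the plus sign?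

A: It is drawn on the oxygen in the reactant and on C4 in the product.

B: What do the two ends of the new bond carry as the ring closes?

A: The bond orders are of Wiberg's kind, in the IAO basis and the charges are IAO charges, at B3LYP-D3(BJ)/def2-SVP. For the methylene end, the calculation has a charge of -0.16 e on C9 at the reactant end of the path beside a charge of -0.18 e on C9 at the transition state. For the other end, it has a charge of -0.06 e on C2 at the reactant end of the path beside a charge of -0.08 e on C2 at the transition state.

B: How long is the new bond at the saddle point?

A: The optimised structure has C9-C2 measuring 2.21 Å, beside C9-C2 measuring 1.54 Å at the product end of the path.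

B: And the three bonds in play at C9 and C2?

A: At that point we find C9-C2 with a bond order of 0.38 at the transition state, C9-C4 with a bond order of 1.43 and C5-C2 with a bond order of 1.43. C9-C2 has covered 36% of the way to its product bond order.

B: Where does that place it on the path?

A: The saddle point is early, and the path runs in one stage.

B: Now the cost. How high is the climb?

A: Barriers are counted from the reactant at its lowest located minimum; unless something else is named they are given in free energy (harmonic, 1 atm), in the gas phase, at ωB97M-V/def2-TZVP//B3LYP-D3(BJ)/def2-SVP. The calculation gives a 20.7 kcal/mol barrier in free energy (harmonic, 1 atm) above the reactant at its lowest located minimum at ωB97M-V/def2-TZVP//B3LYP-D3(BJ)/def2-SVP in the gas phase.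

B: What happens to the climb once a continuum surrounds the ion?

A: Going from the gas phase to the SMD (solvation model based on density) continuum model of acetonitrile at B3LYP-D3(BJ)/def2-SVP, in electronic energy, lowers the barrier, counted from the reactant at its lowest located minimum, by 3.9 kcal/mol.

B: Where does the step end?

A: It ends with a -11.4 kcal/mol reaction energy in free energy (harmonic, 1 atm) between the separate, relaxed molecules of the two sides at ωB97M-V/def2-TZVP//B3LYP-D3(BJ)/def2-SVP in the gas phase.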